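Which bonds change in the step `C[N:2]=[C:3]=[N:8]C.C1COC([C:9](=[O:6])[OH:1])O1>>C[NH:2]/[C:3](=[N:8]/C)[O:6][C:9](C1OCCO1)=[O:1]`, and what does the calculation say of it? N2-H1 and C3-O6 have to be made, and O1-H1 has to be broken. The step drawn here, read from left to right, is an addition of a carboxylic acid to a carbodiimide over a ring of six, giving the O-acylisourea. The carbodiimide is a chain of three heavy atoms, N2, C3 and N8, with C3 doubly bound to each nitrogen, a methyl group on each nitrogen and no hydrogen on C3. The other reactant is a carboxylic acid whose acid group stands on the carbon between the two oxygens of a saturated five-membered ring. In that acid group, C9 is doubly bound to O6 and singly bound to O1, and O1 carries H1. The product is one molecule that holds the atoms of both reactants. In it, O6 bridges C3 and C9. N2-C3 drops to a single bond, and N2 carries the former H1 and its methyl group. O6-C9 drops to a single bond, and C9-O1 rises to a double bond. C3 is bound to N2, N8 and O6, and N8 is the doubly bound nitrogen at C3, with a methyl group and no hydrogen. C9 is bound to the ring carbon, to O1 and to O6. The two levels differ in how the energy is computed, not in the structures: the geometries are those of B3LYP-D3(BJ)/def2-SVP; the comparison is of electronic energies in the gas phase; a reaction energy is the difference between the separate, relaxed molecules of the two sides. This step's reaction energy reads -18.0 kcal/mol at M06-2X/def2-TZVP and -19.1 kcal/mol at ωB97M-V/def2-TZVP; that is a shift of -1.1 kcal/mol. Over 49 counted steps of this class, the median shift is -1.0 kcal/mol and eight of ten fall between -1.3 kcal/mol and -0.8 kcal/mol; this step is among those counted and lies inside that span. As to a further step of the class, take 1.0 kcal/mol off its reaction energy at M06-2X/def2-TZVP to estimate the one at ωB97M-V/def2-TZVP; 0.3 kcal/mol is the margin, that span's farthest reach from its median; what the margin covers is the shift's spread among the counted steps, not the error of either level. For this step the rule yields -18.0 kcal/mol less 1.0 kcal/mol, that is -19.0 kcal/mol; at ωB97M-V/def2-TZVP the calculation gives -19.1 kcal/mol, a gap of 0.1 kcal/mol, inside the margin.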